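`CCC[C-:5]([C:1](C)=[CH2:2])[N+:8](C)=[CH2:7]>>CCC[C:5]1=[C:1](C)[CH2:2][CH2:7][N:8]1C`

`C[C:1](=[CH2:2])[C-:5](c1ccccc1)[N+:8](C)=[CH2:7]>>C[C:1]1=[C:5](c2ccccc2)[N:8](C)[CH2:7][CH2:2]1`

Taken from left to right as drawn, each of the two reactions is a 1,5-electrocyclisation of a C-vinyl azomethine ylide.

Both members share one five-atom chain: C2, C1, C5, N8 and C7. On the left-hand side of each reaction stands an open-chain ylide. C5 carries the formal negative charge and is bonded to C1 and N8; N8 carries the formal positive charge and a methyl group and is double-bonded to the methylene end C7; C1 carries a methyl group and is double-bonded to the methylene end C2. On the right-hand side stands a neutral five-membered ring of N8, C5, C1, C2 and C7. The new bond is C7-C2, which closes that ring. C1-C2 drops to a single bond, N8-C7 drops to a single bond, and C5-C1 rises to a double bond. No connection between two atoms is gone; the two formal charges are. The one group that differs is the substituent on C5: a propyl chain in the propyl member, a phenyl ring in the phenyl member. On both sides it sits directly on C5, an atom whose bond to C1 changes, and one atom removed from C1 and N8; C2 and C7 lie further off.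

The same structures, those optimised in the gas phase, are used in both media; reaction energies are ranked with their signs, the more negative being the lower, and not ranked at 1.0 kcal/mol or less apart; one definition serves both members: right-hand side less left-hand side, taken between the reactant and the product, each at its lowest located minimum; neither the kind of energy nor the level changes: each number is an electronic reaction energy at B3LYP-D3(BJ)/def2-SVP.

For the reaction energy in the gas phase the calculation returns -45.6 kcal/mol for the propyl member and -44.1 kcal/mol for the phenyl member: the propyl member is lower in reaction energy by 1.5 kcal/mol.

The propyl member's reaction energy in a conductor-like polarizable continuum model of acetonitrile amounts to -44.7 kcal/mol, the phenyl member's to -42.6 kcal/mol, so that the propyl member lies 2.1 kcal/mol lower.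

The phenyl member's reaction energy less the propyl member's equals the energy of an exchange on paper, in which the phenyl member's reaction runs forwards and the propyl member's backwards.

The shifts from the gas phase to the conductor-like model of acetonitrile are +0.9 kcal/mol (the propyl member) and +1.5 kcal/mol (the phenyl member); that takes the difference from +1.5 kcal/mol to +2.1 kcal/mol: a change of 0.6 kcal/mol.

For this class the count runs over 154 pairs, which draw on 112 reactions: a reaction energy shifts by 1.5 kcal/mol in the median, a difference by 0.7 kcal/mol (sizes only); eight in ten differences change by 1.6 kcal/mol at most; of 132 pairs with a lower member in the gas phase, that member is still the lower in the conductor-like model of acetonitrile in 118, the other one in 1, and the call is too close in 13; the pairs counted for the class include this pair.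

Looking ahead to the next pair of this class, the difference in the conductor-like model of acetonitrile can be put equal to the one in the gas phase, a rule that is off by 1.6 kcal/mol or less eight times out of ten; the lower member stays the lower in 118 of 132 pairs that can be ranked; a difference changes by 0.7 kcal/mol in the median, a reaction energy on its own shifts by 1.5 kcal/mol: at least twice as much; whether the continuum model is right in itself, these counts do not say.

This pair: a change of 0.6 kcal/mol in the difference, within the 1.6 kcal/mol that covers eight pairs in ten; the propyl member stays the lower member, in the gas phase and in the conductor-like model of acetonitrile.

How often such an estimate holds was counted on some computed cases of the class; for further cases it may hold less often.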